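`[CH2:9]=[S+:5][O-:8].C[C:7](C)=[CH:3]c1ncco1>>C[C:7]1(C)[CH2:9][S:5][O:8][C@@H:3]1c1ncco1`

`[CH2:9]=[S+:5][O-:8].C[C:7](C)=[CH:3]C(F)(F)F>>C[C:7]1(C)[CH2:9][S:5][O:8][C@@H:3]1C(F)(F)F`

Each of the two reactions drawn here, read from left to right, is a 1,3-dipolar cycloaddition of a sulfine (a thiocarbonyl oxide) to an alkene.

The single change between the two structures sits on C3: the oxazol-2-yl member has an oxazole ring there, bonded through the ring carbon between oxygen and nitrogen, and the trifluoromethyl member has a carbon bearing three fluorines. Everything else is shared. The sulfine has a methylene end: C9 is double-bonded to S5, which carries a formal positive charge, and S5 is bonded to O8, which carries a formal negative charge. The alkene has its double bond between C7 and C3; C7 carries two methyl groups, and C3 carries one hydrogen and the varied group.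

In both reactions two bonds form: C9-C7 and O8-C3. No bond breaks outright as drawn: C9-S5 drops to a single bond, and C7-C3 drops to a single bond. The varied group stands directly on C3, an atom that gains a new bond, and its own atoms take no part in the bonds that form. Each product is a saturated ring of five atoms, running C7, C9, S5, O8 and C3, with no formal charges. The two methyl groups stay on C7, and the varied group stays on C3, drawn as a stereocentre.

No lower barrier is named where the two lie within 1.0 kcal/mol; for either member a barrier is the height above the separated molecules; the kind of energy and the level stay the same throughout: electronic energy, at B3LYP-D3(BJ)/def2-SVP; the geometries come from the gas phase for both media.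

For the oxazol-2-yl member the barrier in the gas phase is 8.5 kcal/mol, for the trifluoromethyl member it is 11.5 kcal/mol: the oxazol-2-yl member has the lower barrier, by 3.0 kcal/mol.

In a conductor-like polarizable continuum model of acetonitrile one finds a barrier of 10.5 kcal/mol for the oxazol-2-yl member and of 13.5 kcal/mol for the trifluoromethyl member; the oxazol-2-yl member's is the lower by 3.0 kcal/mol.

Going from the gas phase to the conductor-like model of acetonitrile, the barrier of the oxazol-2-yl member moves by +2.0 kcal/mol, that of the trifluoromethyl member by +2.0 kcal/mol: taken as the trifluoromethyl member's barrier less the oxazol-2-yl member's, the gap is +3.0 kcal/mol before the change and after, the same to the tenth.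

With 436 pairs of 356 reactions of this class counted, the same change of medium moves a barrier by 2.2 kcal/mol in the median and a pair's gap by 0.7 kcal/mol, sizes without sign; eight of ten gaps move by 1.1 kcal/mol or less; among the 297 pairs with a called gap in the gas phase the order is the same in the conductor-like model of acetonitrile for 252, the other way round for none and too close to call for 45; this pair is among those counted.

When a further pair of the class is taken up, the gap in the conductor-like model of acetonitrile is estimated as the gap in the gas phase, plus or minus 1.1 kcal/mol in eight cases of ten; against a gap's 0.7 kcal/mol, a barrier's own median move is 2.2 kcal/mol: twice as much or more; the 1.1 kcal/mol comes from the spread of the gaps' moves and says nothing of the error of the continuum model.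

This pair's gap moves by 0.0 kcal/mol, within the allowance of 1.1 kcal/mol; the oxazol-2-yl member has the lower barrier in the gas phase and in the conductor-like model of acetonitrile alike: the order holds.

How often such an estimate holds was counted on some computed cases of the class; for further cases it may hold less often.

The def2-SVP basis is too small for the bonds of oxidised sulfur. Outside that comparison, on the same geometries, the more reliable ωB97M-V/def2-TZVP gives gas-phase barriers of 20.6 kcal/mol for the oxazol-2-yl member and 23.9 kcal/mol for the trifluoromethyl member.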